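Look at the two reactants as drawn, `C[c:9]1[n:3][cH:6][c:1](N)[n:4]1N` and `C[c:9]1[n:3][cH:6][c:1](O)[n:4]1N`. Each is a five-membered ring with a methyl group on C9 and an amino group on N4. What differs? Only the group on C1: an amino group in one member, a hydroxy group in the other. The labelled reaction of the amino member is `C[c:9]1[n:3][cH:6][c:1](N)[n:4]1N>>C[C:9]1=[N:3][CH:6]1/[C:1](N)=[N:4]/N`. N4-C9 breaks and C9-C6 forms, and a three-membered ring results. C1 itself is an atom of the reacting framework, joined to N4 on one side and to C6 on the other. The varied group sits next to an end of each of those two bonds.

What would you say from the structures alone? The forecaster reasoned that C1 takes on imine character toward N4 as the ring opens. It reasoned that a lone pair on the group at C1 would feed into that developing double bond. It judged nitrogen to be the better donor of the two, so it expected the amino group to ease the cutting of the ring bond at N4 more. The amino member should therefore come to the lower barrier, by a clear margin that the forecaster expected to be a matter of degree.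

Before any energy, a convention: energies are given in electronic energy at ωB97M-V/def2-TZVP//B3LYP-D3(BJ)/def2-SVP in the gas phase, unless something else is named, and a barrier is counted from the minimum at the reactant end of the path. On the order of the two members, the blind forecast that the amino member would have the lower barrier does not hold: the barrier in electronic energy above the minimum at the reactant end of the path at ωB97M-V/def2-TZVP//B3LYP-D3(BJ)/def2-SVP in the gas phase for the hydroxy member, 86.2 kcal/mol, is lower than that for the amino member, 88.3 kcal/mol. As for the size of the gap, the blind forecast of 2.0 kcal/mol for the gap by which the amino member would lie below the other, both barriers taken in electronic energy above the minimum at the reactant end of the path at ωB97M-V/def2-TZVP//B3LYP-D3(BJ)/def2-SVP in the gas phase, came out 4.1 kcal/mol too large. Stated from one member to the other, the barrier in electronic energy above the minimum at the reactant end of the path at ωB97M-V/def2-TZVP//B3LYP-D3(BJ)/def2-SVP in the gas phase of the hydroxy member lies 2.1 kcal/mol below that of the amino member.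

Now go to the saddle points, where the reacting atoms form a ring of four atoms. You need one definition for this: the bond orders are of Wiberg's kind, in the IAO basis, at B3LYP-D3(BJ)/def2-SVP. The group on C1 stands next to N4. Start with the bond at that atom: the share of its change in bond order that N4-C9 has made at the transition state of the amino member, 73%, is smaller than that at the transition state of the hydroxy member, 79%. How about the new bond across the ring? The calculation finds that the share of its change in bond order that C9-C6 has made at the transition state of the amino member, 41%, and that at the transition state of the hydroxy member, 40%, are about the same. Within the amino member, N4-C9 is further along than C9-C6 at the transition state of the amino member, and at the transition state of the hydroxy member, C9-C6 is less advanced than N4-C9. On the position along the path, the transition state is central in both members. At the product end, the reaction energy in electronic energy between the minima at the two ends of the path at ωB97M-V/def2-TZVP//B3LYP-D3(BJ)/def2-SVP in the gas phase for the hydroxy member, 34.9 kcal/mol, is lower than that for the amino member, 37.5 kcal/mol. In the optimised structures, N4-C9 at the transition state of the hydroxy member, 2.22 Å, is longer than that bond at the transition state of the amino member, 2.12 Å. Does that distance go along with the barrier here?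

In this pair the lower barrier in electronic energy above the minimum at the reactant end of the path at ωB97M-V/def2-TZVP//B3LYP-D3(BJ)/def2-SVP in the gas phase goes with the longer N4-C9 distance at the transition state.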